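For the step `N#Cc1ccc([C@H]2C[C@@H:2]3[CH:8]=[CH:6][C@H:3]2[C:9](=O)[O:4]3)cc1>>O=[C:9]=[O:4].N#Cc1ccc([C@H]2C[CH:2]=[CH:8][CH:6]=[CH:3]2)cc1`, how high is the barrier, how long are the two breaking bonds at the transition state, and what does that transition state look like?

The forecaster saw the structures, the bonds that change, the level and the medium, and it saw no number of the calculation.

As drawn, from left to right, this step is a retro-Diels-Alder loss of carbon dioxide from the bicyclic adduct of a 2-pyrone and an alkene.

The drawn reactant holds a six-membered carbon ring, and one saturated carbon of that ring carries a para-cyanophenyl group. C2 carries O4 and C3 carries C9. C9 is the carbonyl carbon and is joined to O4, so these two atoms span C2 and C3 as a bridge. On the other side C8 and C6 link the same two carbons, joined to each other by a double bond. On the way to the products, C3-C9 and C2-O4 break. C3-C6 rises to a double bond, C8-C2 rises to a double bond, and C6-C8 drops to a single bond. O4-C9 rises to a double bond in the departing carbon dioxide. What remains is the six-membered ring with two double bonds, still carrying its aryl group.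

The forecaster reasoned that the step should run strongly downhill because a stable small molecule would leave and a conjugated diene would form. The forecaster concluded that such a step should have an early transition state. The forecaster assumed that steps of this type would need moderate heating and would have a barrier to match. The forecaster thought that the carbon-oxygen bond C2-O4 would be weaker and more polarizable than the carbon-carbon bond C3-C9. The forecaster expected both bonds to be clearly stretched at the transition state, with the carbon-oxygen bond the further stretched of the two.

One convention comes ahead of the energies: energies are given in free energy (low modes after Grimme, 1 M) at M06-2X/def2-TZVP//B3LYP-D3(BJ)/def2-SVP in the gas phase, unless something else is named, and a barrier is counted from the minimum at the reactant end of the path.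

How high is the climb? The barrier in free energy (low modes after Grimme, 1 M) above the minimum at the reactant end of the path in the gas phase, always with the saddle point and the minima on both sides as optimised at B3LYP-D3(BJ)/def2-SVP, comes to 28.5 kcal/mol at B3LYP-D3(BJ)/def2-SVP, 28.4 kcal/mol at B3LYP/6-31G(d), 28.0 kcal/mol at B3LYP-D3(BJ)/6-31G(d), 32.4 kcal/mol at PBE0-D3(BJ)/def2-TZVP and 36.2 kcal/mol at M06-2X/def2-TZVP. The blind forecast of 28.0 kcal/mol for the barrier in free energy (low modes after Grimme, 1 M) above the minimum at the reactant end of the path at M06-2X/def2-TZVP//B3LYP-D3(BJ)/def2-SVP in the gas phase lies 8.2 kcal/mol under the calculated value. The step as a whole carries a -13.0 kcal/mol reaction energy in free energy (low modes after Grimme, 1 M) between the minima at the two ends of the path at M06-2X/def2-TZVP//B3LYP-D3(BJ)/def2-SVP in the gas phase.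

Next come the breaking bonds themselves. They start from a C3-C9 distance of 1.53 Å at the reactant end of the path and a C2-O4 distance of 1.45 Å. The optimised saddle point has a C3-C9 distance of 1.79 Å at the transition state. The forecast of 2.00 Å for C3-C9 is 0.21 Å longer than the calculated value. The carbon-oxygen bond comes out with a C2-O4 distance of 2.21 Å. The forecast of 2.10 Å for C2-O4 is 0.11 Å shorter than the calculated value and counts as a hit.

Now to the look of the transition state. One further convention applies from here on: the bond orders are of Wiberg's kind, in the IAO basis and the charges are IAO charges, at B3LYP-D3(BJ)/def2-SVP. The saddle point has a single imaginary frequency of 502i cm-1. Of the stretching of the two breaking bonds in the imaginary mode, C3-C9 makes up 62%.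

The bonds of the ring show a C3-C6 bond order of 1.26 at the transition state, a C8-C2 bond order of 1.44 and a C6-C8 bond order of 1.45. The atoms leaving as carbon dioxide show an O4-C9 bond order of 1.53. On the oxygen of that unit, the path starts from O4 with a charge of -0.33 e at the reactant end of the path and reaches O4 with a charge of -0.44 e at the transition state. On its carbon, the path starts from C9 with a charge of 0.51 e at the reactant end of the path and reaches C9 with a charge of 0.52 e at the transition state.

The bond order of C2-O4 at the transition state, 0.26, is smaller than that of C3-C9, 0.60. How far have the two breaking bonds come? C3-C9 stands at 36% of its change in bond order at the transition state, and C2-O4 stands at 72% of its change in bond order. C2-O4 is further along than C3-C9 at the transition state, and along the path C2-O4 changes before C3-C9. Along the path the bonds change in one stage. The two breaking bonds have made 54% of their change in bond order on average at the transition state. The blind forecast that the transition state would be early does not hold: this is a central transition state.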